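On seeing `C[C:2](C)(C[CH:7]=O)[CH:9]=O`, the forecaster thought of a cramped ring of four reacting atoms that would trade two bonds for two others. The reactant is a dialdehyde. C2 is the quaternary carbon; it bears two methyl groups, the formyl carbon C9 and a methylene group, and the methylene group bears the second formyl carbon, C7, with its hydrogen H7. The products are `C[C:2]1(C)C[C:7]1=O`, a three-membered ring ketone, and `O=[CH2:9]`. Between the reactant and the products C9-H7 forms and C2-C7 forms, while C7-H7 breaks and C2-C9 breaks.

The forecaster reasoned that such an exchange of sigma bonds would get no good orbital help, and it expected a very high barrier for that reason. The forecaster judged the small ring ketone to be a costly product, which should push the barrier up as well. It thought that the two methyl groups on C2 could steady radical or cationic character as the bond to C9 stretches. It also thought that the leaving formyl group could carry acyl-like character while it takes up the hydrogen. The forecaster expected these effects to help only slightly. Because the products were expected to lie well above the reactant, the forecaster reasoned that the transition state should look like the products. The formyl fragment would then be pulling H7 off C7. The forecaster expected C7-H7 to be clearly stretched and C9-H7 to be the shorter of the two contacts. It reasoned that the hydrogen should not have arrived completely, since ring closure and hydrogen shift were thought to be coupled in the tight ring.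

The RGD1 data set reports no path followed from this saddle point at a DFT level; it assigned the saddle point to this reaction with a trained classifier. The saddle point and the energies are the set's: electronic energies at B3LYP-D3/TZVP in the gas phase, each side as the set optimised it, each molecule on its own. Ours, at B3LYP-D3(BJ)/def2-SVP on the set's geometries, are the bond orders (Wiberg, IAO basis) and the IAO charges.

The hydrogen is the natural place to begin. The optimised saddle point has C9-H7 at 1.23 Å at the transition state. On that new contact, the forecast of 1.30 Å for C9-H7 came out 0.07 Å too long, which counts as a hit. On the other side of H7 the geometry shows C7-H7 at 1.48 Å. The forecast of 1.55 Å for C7-H7 came out 0.07 Å too long, which counts as a hit. The two carbon-carbon distances complete the ring of four atoms, with C2-C7 at 1.89 Å and C2-C9 at 2.37 Å.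

Bond orders say what these distances are worth. For the two bonds that form, the bond order of C9-H7 at the transition state, 0.59, is larger than that of C2-C7, 0.42. For the two that break, the bond order of C7-H7 at the transition state, 0.28, and that of C2-C9, 0.27, are about the same. Counted as shares of the whole change, C9-H7 has made 65% of its change in bond order at the transition state, and C7-H7 has made 69% of its change in bond order. For the carbon skeleton, C2-C7 has made 44% of its change in bond order, and C2-C9 has made 72% of its change in bond order. On average the four forming and breaking bonds stand at 62% of their change in bond order. As to where the saddle point stands between the two sides, the blind forecast that the transition state would be late holds: the saddle point is late.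

Now the energies. The data set has a 47.1 kcal/mol reaction energy for this step. The back reaction, formaldehyde adding to the ring ketone, faces a reverse barrier of 41.0 kcal/mol above the separate products. In the forward direction the calculation gives a barrier above the reactant that comes to 88.1 kcal/mol. For this height, the blind forecast of 92.0 kcal/mol for the barrier came out 3.9 kcal/mol too high.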